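The first thought on seeing `C[S:9][O:6][C:1](C)(C)[C:3]#[C:8]c1c(F)c(F)c(F)c(F)c1F>>C[S@@:9](=[O:6])[C:8](c1c(F)c(F)c(F)c(F)c1F)=[C:3]=[C:1](C)C` concerned a ring. The step drawn here, read from left to right, is a [2,3]-sigmatropic rearrangement of a propargylic sulfenate to an allenyl sulfoxide. As drawn, C8-S9 forms and C1-O6 breaks. S9 carries a methyl group and starts out bound to O6, C1 carries two methyl groups, and the pentafluorophenyl group stands on C8.

The forecaster pictured S9, O6, C1, C3 and C8 as a cyclic array at the transition state. It expected the triple bond between C3 and C8 to slide over into the two cumulated double bonds of the allene; as drawn, O6-S9 also goes from a single to a double bond. The forecaster reasoned that the tertiary center at C1 could carry a good deal of positive charge. That charge was expected to let bond breaking run ahead of bond formation and to lower the barrier. The forecaster thought that the pentafluorophenyl group would draw electron density away from the alkyne terminus. It mistook C8 for the electrophilic end of the alkyne, which with such an acceptor is the far carbon, C3, and reasoned that C8 should then welcome the lone pair of S9. The same group should also stabilize the negative charge developing on the allenyl fragment. The forecaster concluded that the two effects would cooperate and that each would lower the barrier in free energy. For the geometry, it expected the carbon-oxygen bond at C1 to be considerably stretched and the forming carbon-sulfur bond to be still long. The forecaster assumed that the tertiary center would impose a somewhat dissociative character. Bond breaking should have gone further than bond formation, and the forecaster judged that the transition state would be central overall.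

Now to the energies. The setting, unless another is named: free energy (harmonic, 1 atm), ωB97M-V/def2-TZVP//B3LYP-D3(BJ)/def2-SVP, the gas phase, with a barrier measured from the minimum at the reactant end of the path. For the step as a whole, the calculation gives a reaction energy of -0.1 kcal/mol at ωB97M-V/def2-TZVP//B3LYP-D3(BJ)/def2-SVP in the gas phase, in free energy (harmonic, 1 atm), between the minima at the two ends of the path. The climb to the transition state comes out as a barrier of 23.0 kcal/mol at ωB97M-V/def2-TZVP//B3LYP-D3(BJ)/def2-SVP in the gas phase, in free energy (harmonic, 1 atm), above the minimum at the reactant end of the path. The blind forecast of 15.0 kcal/mol for the barrier in free energy (harmonic, 1 atm) above the minimum at the reactant end of the path at ωB97M-V/def2-TZVP//B3LYP-D3(BJ)/def2-SVP in the gas phase turned out 8.0 kcal/mol too low. The path runs in two stages through a single transition state, with no minimum between them.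

The geometry comes next, beginning with the breaking bond. The optimised structure starts from C1-O6 measuring 1.44 Å at the reactant end of the path and reaches C1-O6 measuring 1.92 Å at the transition state. The forecast of 2.15 Å for C1-O6 turned out 0.23 Å too long. On the forming side, the end point is C8-S9 measuring 1.89 Å at the product end of the path, and the saddle point has C8-S9 measuring 2.43 Å at the transition state. The forecast of 2.45 Å for C8-S9 turned out 0.02 Å too long, which counts as a hit.

The electrons can be followed as well. Bond orders are Wiberg bond orders in the IAO basis and charges are IAO charges, at B3LYP-D3(BJ)/def2-SVP. The two bonds named in the drawing show a C8-S9 bond order of 0.32 at the transition state and a C1-O6 bond order of 0.43. The three neighbouring bonds of the ring stand at a C3-C1 bond order of 1.33, an O6-S9 bond order of 1.12 and a C8-C3 bond order of 2.29. The oxygen atom starts as O6 with a charge of -0.51 e at the reactant end of the path and appears as O6 with a charge of -0.67 e at the transition state. Its sulfur partner starts as S9 with a charge of 0.32 e at the reactant end of the path and appears as S9 with a charge of 0.66 e at the transition state.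

How far has the reaction come at the saddle point? C8-S9 stands at 42% of its change in bond order, and C1-O6 stands at 54% of its change in bond order. The two forming and breaking bonds have made 48% of their change in bond order on average, and the calculation adds a synchronicity of 0.88 at the transition state. The blind forecast that the transition state would be central holds: this is a central transition state.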